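In `N#[C:5][NH:4][C:6](O)=[O:1]>>[H]/[N:4]=[C:6](\O)[O:1][C:5]#N`, C5 is the carbon of a cyano group and C6 bears a hydroxyl group. The steps of one class all share one pattern of changing bonds between the same elements; in this step a carbon-oxygen bond forms, a carbon-nitrogen bond breaks, a carbon-nitrogen single bond becomes a double bond and a carbon-oxygen double bond becomes a single bond; the members are steps that start from one molecule, taken from two public data sets and computed anew. For the class it counts which bonds change and which of them share an atom, nothing else in the molecule; no member has more than 10 non-hydrogen atoms. The reactant `N#[C:5][NH:4][C:6](=[O:1])O` is a carbamic acid whose nitrogen carries a cyano group. N4 stands between C5 and C6 and also bears one hydrogen, which gives it three single bonds. C6 is the carbonyl carbon, with its double bond to O1 and a single bond to the oxygen of the hydroxyl group. C5 has a triple bond to the cyano nitrogen and a single bond to N4. No atom in either drawn structure carries a formal charge. The four reacting atoms form the chain C5, N4, C6, O1, and the two ends of this chain are the atoms that become bonded. The N4-C5 bond breaks and the C5-O1 bond forms. In the same step, N4-C6 rises to a double bond and C6-O1 drops to a single bond. At the saddle point, the reacting atoms form a ring of four atoms. New in the product `[H]/[N:4]=[C:6](\O)[O:1][C:5]#N` are the C5-O1 bond and the N4-C6 double bond: O1 now bears the cyano group, and N4 bears C6 and its hydrogen. One level throughout, B3LYP-D3(BJ)/def2-SVP, geometries and harmonic frequencies included; 298.15 K, an ideal gas at 1 atm; in this class one molecule passes through the saddle point; each barrier is taken from the minimum at the reactant end of the path. A free energy of activation holds more than the electronic barrier: the changes in zero-point energy and thermal enthalpy, and the entropy change times minus the temperature. In free energy the barrier of this step reads 66.9 kcal/mol, in electronic energy 67.7 kcal/mol: they differ by the correction, -0.8 kcal/mol. The class is counted over 111 steps: their median correction is -2.3 kcal/mol, and four in five of them fall between -3.1 kcal/mol and -1.1 kcal/mol; the step told here lies over that range. With 2.3 kcal/mol taken off, the electronic barrier met the barrier in free energy within 1.2 kcal/mol in at least four of five counted steps; the same serves for a further step of the class. Here: 67.7 kcal/mol less 2.3 kcal/mol leaves 65.4 kcal/mol, against 66.9 kcal/mol computed: 1.5 kcal/mol apart, outside the margin.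

How often such an estimate holds was counted on some computed cases of the class; for further cases it may hold less often.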